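Start with what the forecaster had in front of it: the two structures, the list of changing bonds, the level and the medium. What it lacked was any number from the calculation. You get the same view here: `C[C@@:9](c1ccc(Br)cc1)([CH2:5][CH:7]=[CH2:8])[CH:2]=[CH2:6]>>C/[C:9](c1ccc(Br)cc1)=[CH:2]/[CH2:6][CH2:8][CH:7]=[CH2:5]`.

The step drawn here, read from left to right, is a Cope rearrangement.

Read the labels with me. C9 carries a methyl group, a bromophenyl ring, the methylene carbon C5 and the vinyl carbon C2. C5 is joined to C7, and C7 is double-bonded to C8. At the other end, C2 is double-bonded to C6. What has to happen? C5-C9 breaks and C8-C6 forms. C7-C5 rises to a double bond and C8-C7 drops to a single bond. C9-C2 rises to a double bond and C2-C6 drops to a single bond. Now count the atoms involved: C9, C5, C7, C8, C6 and C2 make a ring of six atoms. This path runs through a boat, so at the saddle point those six atoms lie roughly as in the boat form of cyclohexane, not as in its chair form. Keep that ring in mind as we go.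

What would you forecast from this much? The forecaster reasoned that the boat would pay a penalty over the chair, from eclipsing and poorer overlap between the allyl ends. The forecaster expected the aryl and methyl groups on C9 to lower the cost of breaking C5-C9 somewhat. It expected conjugation in the product to help as well, but it judged that the boat penalty would outweigh both. The forecaster reasoned from that balance to a figure for the barrier. It expected the aryl group to stabilize partial radical or cationic character at C9. The forecaster thought this would leave C5-C9 stretched, and it expected C8-C6 to stay noticeably longer than a finished bond. It expected an asymmetric transition state that would be central in progress overall.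

Now to the calculation. What kind of path do you have? The saddle point has a single imaginary frequency of 432i cm-1, and the path has a single stage.

Before any energy, you need the convention: unless the sentence names something else, read every energy as free energy (low modes after Grimme, 1 M) at B3LYP-D3(BJ)/def2-TZVP on geometries from B3LYP-D3(BJ)/def2-SVP in the gas phase and every barrier as measured from the reactant at its lowest located minimum. Where does the product end up? You get a -6.0 kcal/mol reaction energy at B3LYP-D3(BJ)/def2-TZVP//B3LYP-D3(BJ)/def2-SVP in the gas phase, in free energy (low modes after Grimme, 1 M), between the reactant and the product, each at its lowest located minimum. Does the medium shift the climb? At B3LYP-D3(BJ)/def2-SVP, in electronic energy, the SMD (solvation model based on density) continuum model of acetonitrile in place of the gas phase moves the barrier, counted from the reactant at its lowest located minimum, by 0.4 kcal/mol: the two values count as about the same. At B3LYP-D3(BJ)/def2-SVP, in electronic energy, the SMD (solvation model based on density) continuum model of toluene in place of the gas phase moves the barrier, counted from the reactant at its lowest located minimum, by 0.4 kcal/mol: the two values count as about the same. And how high is the climb in free energy? Level after level on the same structures (the saddle point and the minima on both sides, from B3LYP-D3(BJ)/def2-SVP), the barrier in free energy (low modes after Grimme, 1 M) above the reactant at its lowest located minimum in the gas phase reads 36.4 kcal/mol at B3LYP-D3(BJ)/def2-SVP, 43.9 kcal/mol at M06-2X/6-31G(d), 40.1 kcal/mol at PBE0-D3(BJ)/def2-SVP, 45.3 kcal/mol at ωB97X-D/def2-TZVP and 35.5 kcal/mol at B3LYP-D3(BJ)/def2-TZVP. The blind forecast of 37.0 kcal/mol for the barrier in free energy (low modes after Grimme, 1 M) above the reactant at its lowest located minimum at B3LYP-D3(BJ)/def2-TZVP//B3LYP-D3(BJ)/def2-SVP in the gas phase was 1.5 kcal/mol too high, which counts as a hit.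

Now the geometry, one bond at a time. Take the bond being made: the optimised structure has C8-C6 at 2.34 Å at the transition state, set against C8-C6 at 1.55 Å at the product end of the path. The blind forecast of 2.05 Å for C8-C6 at the transition state was 0.29 Å too short. And the bond being broken? Here the structure has C5-C9 at 2.31 Å, set against C5-C9 at 1.56 Å at the reactant end of the path. The blind forecast of 2.30 Å for C5-C9 at the transition state was 0.01 Å too short, which counts as a hit. Place the two side by side. C8-C6 at the transition state, 2.34 Å, and C5-C9, 2.31 Å, are about the same.

How far has each bond come? One more convention is needed for that: by bond order is meant the Wiberg bond order in the IAO basis, by charge the IAO charge, at B3LYP-D3(BJ)/def2-SVP. The saddle point carries a bond order of 0.32 for C8-C6 at the transition state and a bond order of 0.35 for C5-C9. Around them in the ring, the same structure has a bond order of 1.47 for C7-C5, a bond order of 1.37 for C9-C2 and a bond order of 1.51 for C8-C7. Beside those stands a bond order of 1.55 for C2-C6. Expressed as progress, C8-C6 has covered 32% of the way to its product bond order, and C5-C9 has covered 63% of the way to its product bond order. At the transition state, C5-C9 is further along than C8-C6, and along the path C8-C6 lags behind C5-C9. In the motion across the saddle point, C8-C6 makes up 52% of the stretching of the two forming and breaking bonds in the imaginary mode, and C5-C9 makes up 48% of the stretching of the two forming and breaking bonds in the imaginary mode. On average the two forming and breaking bonds stand at 48% of their change in bond order at the transition state. The blind forecast that the transition state would be central holds: this is a central transition state.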